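The ring of atoms in which the bonds change can be picked out from the reaction as drawn: `C=CC[N+:4](=[CH2:2])[O-:7].COC(=O)[CH:1]=[CH2:6]>>C=CC[N:4]1[CH2:2][CH2:6][C@@H:1](C(=O)OC)[O:7]1`. The step drawn here, read from left to right, is a 1,3-dipolar cycloaddition of a nitrone to an alkene.

Which atoms make up that ring? Three come from the nitrone `C=CC[N+:4](=[CH2:2])[O-:7]`: C2, N4 and O7, with N4 bonded to both of the others. Two come from the alkene `[CH2:6]=[CH:1]C(=O)OC`, methyl acrylate: C1 and C6, joined by a double bond. These five are the reacting atoms.

What does the nitrone carry at its three atoms? C2 is a methylene end, double-bonded to N4. N4 bears the formal positive charge and, as its third substituent, an allyl group. O7 bears the formal negative charge and is joined to N4 alone. The allyl group holds a carbon-carbon double bond of its own, and that bond lies outside the ring of reacting atoms.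

What does the alkene carry at its two atoms? C6 is a methylene end with two hydrogens. C1 has one hydrogen and the methyl ester group, attached through its carbonyl carbon.

Which new bonds form? There are two. C2-C6 forms between the two methylene ends. O7-C1 forms between the oxygen of the nitrone and the carbon that bears the ester group.

What becomes of the bonds already there? C2-N4 drops to a single bond, and C6-C1 drops to a single bond. N4-O7 is drawn as a single bond on both sides of the arrow. No pair of atoms comes apart in the drawing.

What comes out of the step? The product `C=CC[N:4]1[CH2:2][CH2:6][C@@H:1](C(=O)OC)[O:7]1` is one molecule with no formal charges, built on a ring of five atoms that runs N4, C2, C6, C1, O7 and back to N4. The allyl group stays on N4. The methyl ester group stays on C1, which now has O7 as a neighbour and is drawn as a stereocentre with one configuration.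

What shape do the reacting atoms take on the way there? The saddle point of the calculation holds them in their ring of five, and its shape is exo, with the ester carbonyl group s-cis to the reacting C6-C1 double bond.

A bond's progress is the share made of its change in Wiberg bond order from end to end of the path; the energies, electronic, in the gas phase, at B3LYP-D3(BJ)/def2-SVP, count from the complex of the two partners. The step has a barrier of 9.8 kcal/mol and a reaction energy of -20.2 kcal/mol. The saddle point has C2-C6 at 2.05 Å (bond order 0.47) and O7-C1 at 2.27 Å (bond order 0.28).

38%: so far, on the mean, the two forming bonds have come at the saddle point; over 415 steps of the class, computed alike, the median is 39%, and the middle eight tenths run from 30% to 42%: this step lies inside that span. Up to a reaction energy of -20.9 kcal/mol, their median, these steps make up the more downhill half, with saddle points at a median of 37%; the other half at 41%: in this class the bonds have come less far at the saddle points of the more downhill steps; this step is of the less downhill half. Beside two other classes computed alike, from the most downhill on, each with its median reaction energy and the median of how far the bonds have come at its saddle points: 67 steps of the kind an allylboration of an aldehyde: -36.4 kcal/mol, 38%; this step's own class, 415 steps: -20.9 kcal/mol, 39%; 128 steps of the kind a loss of dihydrogen from a five-membered ring (a 1,4-elimination across the ring): +10.1 kcal/mol, 47%.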